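Which bonds have to be made and broken in `C/[CH:5]=[CH:7]/Cl.Fc1cc(F)cc([C:1](=[O:9])[O:4][OH:2])c1>>C[C@@H:5]1[C@@H:7](Cl)[O:2]1.Fc1cc(F)cc([C:1]([OH:9])=[O:4])c1`, and what does each molecule look like on either side?

The step drawn here, read from left to right, is an epoxidation of an alkene by a peracid (the Prilezhaev reaction).

Three bonds have to be made: C5-O2, C7-O2 and H2-O9. Two have to be broken: O2-O4 and O2-H2. Take the left side. The alkene is a three-carbon chain in which C5 and C7 are joined by a double bond. C5 bears a methyl group and one hydrogen, C7 bears a chlorine atom and one hydrogen, and the methyl group and the chlorine atom stand trans across the double bond as drawn. The peracid has a benzene ring with two fluorine atoms, both meta to the ring carbon that carries C1. C1 is double-bonded to O9 and single-bonded to O4; O4 is bonded to O2, and O2 carries H2.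

Now the right side. O2 passes from O4 to the alkene, where it bonds to both C5 and C7, and C5-C7 drops to a single bond. A three-membered ring of C5, C7 and O2 closes. This epoxide has the methyl group on C5 and the chlorine atom on C7, and each of its two ring carbons is a stereocentre as drawn. H2 passes from O2 to O9. In the same step, C1-O9 drops to a single bond and O4-C1 rises to a double bond. The second product is a carboxylic acid: O4 is its carbonyl oxygen, and O9, carrying H2, is its hydroxyl oxygen.

Reaction energies are differences between the separate, relaxed molecules of the two sides; both levels are run on one set of geometries, from B3LYP-D3(BJ)/def2-SVP; the energies are electronic, in the gas phase.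

From M06-2X/def2-TZVP to ωB97M-V/def2-TZVP this step's reaction energy goes from -55.6 kcal/mol to -53.0 kcal/mol, a shift of +2.6 kcal/mol.

Within the class, over 503 counted steps, shifts run from +2.5 kcal/mol to +3.8 kcal/mol in eight cases of ten, with a median of +3.1 kcal/mol; this step is among those counted and lies inside that span.

Given a further step of the class, the estimate of the reaction energy at ωB97M-V/def2-TZVP is the value at M06-2X/def2-TZVP plus 3.1 kcal/mol, with a margin of 0.7 kcal/mol (how far the span above reaches from its median); what the margin covers is the shift's spread among the counted steps, not the error of either level.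

This step by the rule: -55.6 kcal/mol plus 3.1 kcal/mol comes to -52.5 kcal/mol, where ωB97M-V/def2-TZVP gives -53.0 kcal/mol; 0.5 kcal/mol apart, inside the margin.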